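`C[C:5](C)([OH:4])[NH:1][CH:7]=O`

C7-O4, N1-C7, C5-O4 and C5-N1 are the bonds to settle in this reaction: `C[C:5](C)([OH:4])[NH:1][CH:7]=O>>C[C:5](C)=[NH:1].O=[CH:7][OH:4]`. A carbon-oxygen bond forms, a carbon-nitrogen bond breaks, a carbon-oxygen bond breaks and a carbon-nitrogen single bond becomes a double bond: this step and the other members of its class, steps that start from one molecule, taken from two public data sets and computed anew, share this pattern of bonds. Membership goes by the changing bonds and by which of them share an atom, not by what else the molecule bears; the largest member has 10 non-hydrogen atoms. The starting molecule is a formamide. Its nitrogen N1 bears one hydrogen and two carbons, the formyl carbon C7 and C5. C7 carries one hydrogen and a doubly bonded oxygen. C5 carries two methyl groups and the hydroxyl oxygen O4, which bears one hydrogen. This one molecule gives two. C5-O4 breaks and N1-C7 breaks, C7-O4 forms in the same step, and C5-N1 rises to a double bond. At the saddle point the reacting atoms C5, O4, C7 and N1 form a ring of four atoms. The new C7-O4 bond gives formic acid, `O=[CH:7][OH:4]`, in which C7 bears O4 with its hydrogen, the doubly bonded oxygen and its own hydrogen. The new double bond gives the imine of acetone, `C[C:5](C)=[NH:1]`, in which C5 bears two methyl groups and N1, and N1 bears one hydrogen. The two barriers are taken from the minimum at the reactant end of the path; one level serves throughout, B3LYP-D3(BJ)/def2-SVP in the gas phase, for geometries and harmonic frequencies too; in this class one molecule passes through the saddle point. The energy that vibrations keep at absolute zero, the zero-point energy, differs between starting point and saddle point: that difference is added to the electronic barrier. With zero-point energy the barrier of this step reads 55.1 kcal/mol, in electronic energy 56.8 kcal/mol: they differ by the correction, -1.7 kcal/mol. 134 steps of the class are counted: their median correction is -3.2 kcal/mol, and four of five run from -4.0 kcal/mol to -2.3 kcal/mol; this step's correction lies over that range. A margin of 0.9 kcal/mol around the electronic barrier less 3.2 kcal/mol took in at least four in five of these steps: keep it for a further step. For this step the median correction gives 53.6 kcal/mol, the computed barrier 55.1 kcal/mol: a gap of 1.5 kcal/mol, outside the margin.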